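Start with the reactant, `[H]/[N:7]=[N:2]\N(C)[O:5]/[CH:9]=N/[H]`. At its centre is a nitrogen that carries three things: a methyl group, an oxygen, and a nitrogen-nitrogen double bond that ends in an N-H. The oxygen, O5, is tied in turn to a carbon, C9, which is the carbon of a carbon-nitrogen double bond and holds one hydrogen of its own. The labelled drawing, `[H]/N=[CH:9]/[O:5]N(C)/[N:2]=[N:7]\[H]`, marks the four atoms that matter: C9, O5, N2 and N7. N2 is the nitrogen of the double bond that sits next to the central nitrogen, and N7 is its outer partner.

Now the product, `[H]/N=[CH:9]/[N+:2](N(C)[O-:5])=[N:7]/[H]`. The carbon has moved. C9-O5 breaks, and C9-N2 forms. O5 stays on the central nitrogen and is drawn with a negative charge, while N2, now with one more neighbour, is drawn with a positive charge. Nothing leaves the molecule, so this is a rearrangement inside one molecule: the imine carbon walks from oxygen across the central nitrogen to N2. The atoms on that route are C9, O5, the central nitrogen and N2, and the reacting atoms form a ring of four at the transition state. As to where the saddle point lies along the path, this is a central transition state.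

What does such a shift cost? For what follows, energies are given in electronic energy at ωB97M-V/def2-TZVP//B3LYP-D3(BJ)/def2-SVP in the gas phase, unless something else is named, and a barrier is counted from the minimum at the reactant end of the path. For the climb the computed path has a barrier of 51.3 kcal/mol in electronic energy above the minimum at the reactant end of the path at ωB97M-V/def2-TZVP//B3LYP-D3(BJ)/def2-SVP in the gas phase. The product with its two drawn charges comes with a reaction energy of 30.3 kcal/mol in electronic energy between the minima at the two ends of the path at ωB97M-V/def2-TZVP//B3LYP-D3(BJ)/def2-SVP in the gas phase.

How near to that barrier does one get with relatives alone, before touching this molecule? What do the relatives share?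

What makes these reactions one class: C9-N2 forms, C9-O5 breaks, and N2-N7 changes its bond order; one reactant molecule; the RGD1 data set, computed anew at B3LYP-D3(BJ)/def2-SVP. Nothing else is shared by rule. The numbers of the class are counted over the 32 reactions of this class from the RGD1 data set that we have computed anew, each with a path of our own that joins its two ends.

The anchor for a quick estimate is a median barrier of the class of 52.5 kcal/mol in electronic energy above the minimum at the reactant end of the path. Beside it stands a median reaction energy of the class of 21.4 kcal/mol in electronic energy. Turning to this reaction, the class card's estimate of 52.6 kcal/mol for the barrier in electronic energy above the minimum at the reactant end of the path at ωB97M-V/def2-TZVP//B3LYP-D3(BJ)/def2-SVP in the gas phase, made without this reaction, came out 1.3 kcal/mol too high. How trustworthy is this way of estimating over the whole set? The check yields a mean absolute error of 7.2 kcal/mol for the card's own estimate of the barrier in electronic energy (the median of the other members), each member left out in turn, and for 28% of the members the left-out estimate lies within two kcal/mol of the calculated barrier.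

Last, the geometry of the four-atom ring. How long are the two changing bonds among the relatives? The set shows a median C9-O5 length of 1.76 Å at the transition states of the class and a 90th-percentile C9-O5 length of 2.04 Å, and for the new bond a 90th-percentile C9-N2 length of 1.98 Å. For the bond to nitrogen, the class card's estimate of 1.61 Å for C9-N2 at the transition state, made without this reaction, came out 0.18 Å too short. For the bond to oxygen, the class card's estimate of 1.71 Å for C9-O5 at the transition state, made without this reaction, came out 0.10 Å too short. The optimised saddle point of this reaction itself has lengths of 1.79 Å for C9-N2 and 1.81 Å for C9-O5 at the transition state.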